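Which groups sit on the reacting atoms can be read from the drawing: `CC[CH:2]=[C:7]=O.CC[C:3](C)=[C:4]=O>>CC[C@@H:2]1[C:7](=O)[C@:3](C)(CC)[C:4]1=O`. As drawn, from left to right, this step is a [2+2] cycloaddition of two ketenes to a cyclobutane-1,3-dione.

What does the first ketene carry? In `CC[CH:2]=[C:7]=O`, C2 bears one hydrogen and an ethyl group, and a double bond joins it to C7. C7 bears neither hydrogen nor an alkyl group; its other double bond goes to oxygen.

And the second ketene? In `CC[C:3](C)=[C:4]=O`, C3 bears a methyl group and an ethyl group and has no hydrogen. A double bond joins C3 to C4, and the other double bond of C4 goes to oxygen. The two molecules differ at the alkyl-bearing carbon: C2 has a hydrogen where C3 has a methyl group.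

Which new bonds join the two molecules? Two bonds form, and each runs from the alkyl-bearing carbon of one ketene to the oxygen-bearing carbon of the other. C2-C4 forms between the carbon with the hydrogen and the carbonyl carbon of the second ketene. C7-C3 forms between the carbonyl carbon of the first ketene and the carbon with the methyl group.

What becomes of the old double bonds between carbon atoms? C2-C7 drops to a single bond, and C3-C4 drops to a single bond.

What is new in the product? `CC[C@H:2]1[C:4](=O)[C@@:3](C)(CC)[C:7]1=O` holds a four-membered ring of C2, C7, C3 and C4, with the carbonyl carbons C7 and C4 opposite each other. C2 now bears its hydrogen, its ethyl group and two ring bonds; C3 bears its methyl group, its ethyl group and two ring bonds. Both are drawn with a defined configuration.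

Barriers from the separated molecules, in electronic energy, in the gas phase, on geometries optimised at B3LYP-D3(BJ)/def2-SVP. From M06-2X/def2-TZVP to ωB97M-V/def2-TZVP this step's barrier goes from 22.2 kcal/mol to 21.0 kcal/mol: by -1.2 kcal/mol. Of its class 99 steps are computed alike: for them that move has a median of -0.4 kcal/mol, and eight of ten lie between -1.3 kcal/mol and +0.2 kcal/mol: this step lies inside that span. The class's median move, -0.4 kcal/mol, is small: what counts on a next step of this class computed alike is the allowance: the barrier at M06-2X/def2-TZVP with the median added came within 0.9 kcal/mol of the barrier at ωB97M-V/def2-TZVP in eight of ten or more of these steps. This step's own sum, 21.8 kcal/mol, misses its barrier at ωB97M-V/def2-TZVP by 0.8 kcal/mol: within the allowance; taken as it is, the barrier at M06-2X/def2-TZVP misses that at ωB97M-V/def2-TZVP by 1.2 kcal/mol; this step is one of the 99 steps counted.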